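Take the reaction as drawn and read off what sits on and next to the reacting atoms: `Clc1ccc([C:7]#[N+:4][S-:2])cc1.CO[C:6]#[C:9]C>>CO[c:6]1[c:7](-c2ccc(Cl)cc2)[n:4][s:2][c:9]1C`. The step drawn here, read from left to right, is a 1,3-dipolar cycloaddition of a nitrile sulfide to an alkyne.

What does the left-hand molecule bring? It brings a chain of three atoms, C7, N4 and S2. C7 is triple-bonded to N4, N4 carries the formal positive charge, and S2, bonded to N4 alone, carries the formal negative charge. On C7 sits a benzene ring, and that ring has a chlorine at the position para to C7. The two ends of the chain are therefore C7, with its aryl ring, and S2, with no substituent at all.

And the partner? You have an alkyne, with C6 and C9 joined by a triple bond. C6 bears a methoxy group through its oxygen, and C9 bears a methyl group. Neither alkyne carbon has a hydrogen. The two ends of the alkyne differ, so you have to ask which end meets which end of the chain.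

The labels answer that. Which bonds form? Two of them: C7-C6 and S2-C9. The methoxy-bearing carbon joins the aryl-bearing carbon, and the methyl-bearing carbon joins sulfur. Which bonds break? None: C7-N4 and C6-C9 are each drawn triple on the left and stand as ring bonds on the right.

What is new in the product? It has a five-membered ring of three carbons, one nitrogen and one sulfur, closed through the two new bonds, and it carries no formal charges. C6 keeps its methoxy group, C7 its aryl ring and C9 its methyl group, while S2 now bears C9 as well as N4.

In this class two molecules meet at the saddle point; level, geometries and harmonic frequencies: B3LYP-D3(BJ)/def2-SVP, gas phase; both barriers count from the separated molecules. The energy that vibrations keep at absolute zero, the zero-point energy, differs between starting point and saddle point: that difference is added. In electronic energy 9.3 kcal/mol, with zero-point energy 10.0 kcal/mol: this reaction's correction comes to +0.7 kcal/mol. 337 reactions of the class are counted: their median correction is +0.5 kcal/mol, and four of five run from +0.3 kcal/mol to +0.8 kcal/mol. For a further reaction of the class: its electronic barrier plus 0.5 kcal/mol, margin 0.3 kcal/mol: enough in at least four of five counted reactions. This reaction's own sum, 9.8 kcal/mol, misses the computed 10.0 kcal/mol by 0.2 kcal/mol: inside the margin.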